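What sits at the reacting atoms of `[H]/[N:5]=[CH:7]/[CH:10]=[C:2]=[NH:8].C=[CH2:6]>>[H]/[N:8]=[C:2](/[CH:10]=[CH:7]\[NH2:5])[CH:6]=C`? Two molecules stand on the left. In the open chain, N5 bears one hydrogen and a double bond to C7; C7 bears one hydrogen and is joined to C10, which also bears one hydrogen; C2 stands between C10 and N8 with a double bond to each, and N8 bears one hydrogen. The other molecule is ethene: C6 bears H6, a further hydrogen and a double bond to its methylene end.

A carbon-carbon bond forms, a hydrogen-nitrogen bond forms, a carbon-hydrogen bond breaks, a carbon-carbon single bond becomes a double bond, a carbon-carbon double bond becomes a single bond and a carbon-nitrogen double bond becomes a single bond: this pattern the step shares with the other members of its class, steps that start from two molecules, all from a public data set, all recomputed at one level. In the steps of one class the same bonds change and the same ones share an atom; the members have at most 9 non-hydrogen atoms.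

Which bonds change between which atoms? C2-C6 forms, and this new bond joins the two molecules. C6-H6 breaks and N5-H6 forms. N5-C7 drops to a single bond, C10-C7 rises to a double bond and C2-C10 drops to a single bond.

What does the saddle point hold? There C2, C6, H6, N5, C7 and C10 form a ring of six atoms, and N8 lies outside it.

What is new in the product? N5 is now an amino nitrogen with two hydrogens, bonded to C7 by a single bond, and C7 and C10 share the new double bond of the chain. C2 now bears a vinyl group through C6, along with C10 and the imine nitrogen N8.

Measured from the separated molecules, the two barriers share one level, B3LYP-D3(BJ)/def2-SVP in the gas phase, which also gave geometries and harmonic frequencies; in this class two molecules meet at the saddle point. The energy that vibrations keep at absolute zero, the zero-point energy, differs between starting point and saddle point: that difference is added to the electronic barrier. For this step the calculation gives 27.0 kcal/mol in electronic energy and 26.5 kcal/mol with zero-point energy: its correction is -0.5 kcal/mol. In the 48 steps counted for this class the median correction is -1.2 kcal/mol, four in five from -2.0 kcal/mol to -0.3 kcal/mol; this step's correction lies inside that range. Taking 1.2 kcal/mol off the electronic barrier of each of these steps gave the one with zero-point energy to within 0.9 kcal/mol in at least four cases in five: the margin to keep. On this step the rule predicts 25.8 kcal/mol, the calculation finds 26.5 kcal/mol, 0.7 kcal/mol away, inside the margin. B3LYP-D3(BJ)/def2-SVP puts this step's electronic barrier too low: on the same geometries ωB97M-V/def2-TZVP gives 36.9 kcal/mol.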